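Look at what is drawn before you ask anything else: `Fc1cccc([N:5]=[N+:1]=[N-:8])c1.FC(F)C[C:4]#[CH:2]>>Fc1cccc(-[n:5]2[n:1][n:8][cH:2][c:4]2CC(F)F)c1`. On the left, N5 of the azide carries a benzene ring with a fluorine in the meta position; N1 stands in the middle of the chain and N8 at its end. On the right, C2 of the alkyne carries a hydrogen, and C4 carries a methylene group that leads on to a carbon with two fluorines. Which bonds must form? N5-C4 forms, and N8-C2 forms. The product has a new ring of five atoms, three nitrogens and two carbons, and the aryl ring and the fluorinated chain stand on neighbouring atoms of it. As drawn, from left to right, this step is a 1,3-dipolar cycloaddition of an azide to an alkyne.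

How high should the climb be? The forecaster reasoned that distortion of azide and alkyne and the frontier-orbital gap would set the barrier. It expected the fluorine on the aryl ring to change little, since that atom stands far from the reacting nitrogens. The forecaster judged that the two chain fluorines should make the alkyne a somewhat better dipolarophile, but it thought the methylene spacer would damp this. A generic azide and alkyne barrier should then take a small penalty for placing the aryl ring beside the chain, and a small deduction for the activated alkyne. The forecaster expected the step to go downhill by trading a carbon-carbon pi bond and a nitrogen-nitrogen pi bond for two sigma bonds in a new ring. It expected the neighbouring groups to take a little off that release.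

Now for the calculation. Energies are given in electronic energy at ωB97M-V/def2-TZVP//B3LYP-D3(BJ)/def2-SVP in the gas phase and a barrier is counted from the separated molecules, unless something else is named. For this step it finds a 19.7 kcal/mol barrier at ωB97M-V/def2-TZVP//B3LYP-D3(BJ)/def2-SVP in the gas phase, in electronic energy, above the separated molecules. On the height of that climb, the blind forecast of 26.0 kcal/mol for the barrier in electronic energy above the separated molecules at ωB97M-V/def2-TZVP//B3LYP-D3(BJ)/def2-SVP in the gas phase came out 6.3 kcal/mol too high.

Where do you start counting? Start from the complex and you get a 24.8 kcal/mol barrier at ωB97M-V/def2-TZVP//B3LYP-D3(BJ)/def2-SVP in the gas phase, in electronic energy, above the complex of the two partners. Now ask the same thing on the functional that made the geometries. Counted from the complex of the two partners the barrier in electronic energy at B3LYP-D3(BJ)/def2-SVP in the gas phase is 6.4 kcal/mol higher than counted from the separated molecules. The depth of the complex is no sharp number here: in a double-zeta basis close partners borrow each other's basis functions, and that lowers both the complex and the transition state by a few kcal/mol against the separated molecules.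

What happens if you keep the geometries and change the method? On the geometries optimised at B3LYP-D3(BJ)/def2-SVP, the saddle point's and those of the minima on both sides, the barrier in electronic energy above the separated molecules in the gas phase comes to 13.8 kcal/mol at B3LYP-D3(BJ)/def2-SVP, 18.2 kcal/mol at B3LYP/6-31G(d), 19.0 kcal/mol at ωB97X-D/6-311+G(d,p), 17.8 kcal/mol at ωB97X-D/def2-SVP and 19.7 kcal/mol at ωB97M-V/def2-TZVP. What does each change do, taken one at a time? From B3LYP-D3(BJ)/def2-SVP to B3LYP/6-31G(d)//B3LYP-D3(BJ)/def2-SVP the barrier, counted from the separated molecules, rises by 4.4 kcal/mol; both barriers are in electronic energy in the gas phase. Next in the series, from B3LYP-D3(BJ)/def2-SVP to ωB97X-D/def2-SVP//B3LYP-D3(BJ)/def2-SVP the barrier, counted from the separated molecules, rises by 4.0 kcal/mol; both barriers are in electronic energy in the gas phase. And from B3LYP-D3(BJ)/def2-SVP to ωB97X-D/6-311+G(d,p)//B3LYP-D3(BJ)/def2-SVP the barrier, counted from the separated molecules, rises by 5.2 kcal/mol; both barriers are in electronic energy in the gas phase.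

Now wrap a continuum around the system. The barrier, counted from the separated molecules, rises by 1.6 kcal/mol on the way from the gas phase into a conductor-like polarizable continuum model of acetonitrile, at B3LYP-D3(BJ)/def2-SVP, in electronic energy. With the other model, the barrier, counted from the separated molecules, moves by 0.6 kcal/mol on the way from the gas phase into the SMD (solvation model based on density) continuum model of acetonitrile, at B3LYP-D3(BJ)/def2-SVP, in electronic energy: the two values count as about the same. Change the medium, and the barrier, counted from the separated molecules, moves by 1.0 kcal/mol on the way from the gas phase into a conductor-like polarizable continuum model of toluene, at B3LYP-D3(BJ)/def2-SVP, in electronic energy: the two values count as about the same. Finally, the barrier, counted from the separated molecules, moves by 0.0 kcal/mol on the way from the gas phase into the SMD (solvation model based on density) continuum model of toluene, at B3LYP-D3(BJ)/def2-SVP, in electronic energy: the two values count as about the same.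

Where does the step lead? The step reaches a reaction energy of -62.3 kcal/mol at B3LYP-D3(BJ)/def2-SVP in the gas phase, in electronic energy, between the minima at the two ends of the path. It also shows a reaction energy of -64.0 kcal/mol at ωB97M-V/def2-TZVP//B3LYP-D3(BJ)/def2-SVP in the gas phase, in electronic energy, between the minima at the two ends of the path. You also get a reaction energy of -70.6 kcal/mol at ωB97M-V/def2-TZVP//B3LYP-D3(BJ)/def2-SVP in the gas phase, in electronic energy, between the separate, relaxed molecules of the two sides. The blind forecast of -63.0 kcal/mol for the reaction energy in electronic energy between the separate, relaxed molecules of the two sides at ωB97M-V/def2-TZVP//B3LYP-D3(BJ)/def2-SVP in the gas phase came out 7.6 kcal/mol too high.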